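Start with the groups around the reacting atoms. In `Clc1ccc([CH:4]=[N+:6]=[N-:9])cc1` the carbon C4 carries one hydrogen and the para-chlorophenyl ring, and it is joined to N6, which bears the formal positive charge; the end nitrogen N9 bears the negative one. In `C[C:8]1=[CH:3]C1` the ring double bond runs between C8, which holds the methyl group, and C3, which holds only a hydrogen; a methylene group closes the three-membered ring.

To reach `C[C@:8]12C[C@H:3]1[N:9]=[N:6][C@@H:4]2c1ccc(Cl)cc1`, two new bonds are needed: C4-C8 forms and N9-C3 forms. The aryl-bearing carbon is thereby joined to the methyl-bearing carbon, and the end nitrogen to the carbon with the hydrogen. C8-C3 drops to a single bond, and C4-N6 drops to a single bond as well. The cyclopropane ring stays in the product, fused to the new ring along the bond between C8 and C3. At the saddle point the reacting atoms form a ring of five atoms. All structures were optimised at B3LYP-D3(BJ)/def2-SVP in the gas phase, and every other level is a single point on those structures.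

What does a chemist who sees a barrier quoted for this addition need to ask? How high is the barrier at the level that gave the structures, and what do the other three levels make of it? A word on conventions: energies are given in electronic energy at B3LYP-D3(BJ)/def2-SVP in the gas phase, unless something else is named, and a barrier is counted from the separated molecules.

For this cycloaddition, keeping the structures of the saddle point and of the minima on both sides as B3LYP-D3(BJ)/def2-SVP gave them, the barrier in electronic energy above the separated molecules in the gas phase is 7.7 kcal/mol at B3LYP-D3(BJ)/def2-SVP, 10.3 kcal/mol at B3LYP-D3(BJ)/def2-TZVP, 7.4 kcal/mol at PBE0-D3(BJ)/def2-SVP and 11.4 kcal/mol at ωB97M-V/def2-TZVP.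

Next come the reaction energies, taken level by level. The addition has a reaction energy in electronic energy between the separate, relaxed molecules of the two sides at B3LYP-D3(BJ)/def2-SVP in the gas phase that comes to -52.4 kcal/mol. With the same structures it has a reaction energy in electronic energy between the separate, relaxed molecules of the two sides at B3LYP-D3(BJ)/def2-TZVP//B3LYP-D3(BJ)/def2-SVP in the gas phase that comes to -48.5 kcal/mol. The third level yields a reaction energy in electronic energy between the separate, relaxed molecules of the two sides at PBE0-D3(BJ)/def2-SVP//B3LYP-D3(BJ)/def2-SVP in the gas phase that comes to -60.8 kcal/mol. The fourth yields a reaction energy in electronic energy between the separate, relaxed molecules of the two sides at ωB97M-V/def2-TZVP//B3LYP-D3(BJ)/def2-SVP in the gas phase that comes to -59.9 kcal/mol.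

How far does each barrier stand from the one at the geometry's own level? Set against B3LYP-D3(BJ)/def2-SVP, B3LYP-D3(BJ)/def2-TZVP//B3LYP-D3(BJ)/def2-SVP raises the barrier, counted from the separated molecules, by 2.6 kcal/mol, both in electronic energy in the gas phase. Set against B3LYP-D3(BJ)/def2-SVP, PBE0-D3(BJ)/def2-SVP//B3LYP-D3(BJ)/def2-SVP moves the barrier, counted from the separated molecules, by 0.3 kcal/mol, which counts as about the same, both in electronic energy in the gas phase. Set against B3LYP-D3(BJ)/def2-SVP, ωB97M-V/def2-TZVP//B3LYP-D3(BJ)/def2-SVP raises the barrier, counted from the separated molecules, by 3.6 kcal/mol, both in electronic energy in the gas phase.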